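`C[S@:3](=[O:8])[C@@:6](C)(CC1CCC1)[CH3:5]`

Start with the bonds that have to be made and broken, and read them off the labels with me. H5-O8 has to form, and H5-C5 and C6-S3 have to break. Here is the step as drawn, from left to right: `C[S@:3](=[O:8])[C@@:6](C)(CC1CCC1)[CH3:5]>>C[S:3][OH:8].C[C:6](CC1CCC1)=[CH2:5]`. As drawn, from left to right, this step is a sulfoxide syn elimination.

Take the left side. S3 carries a methyl group, O8 and C6. C6 holds S3, C5, a methyl group and a methylene link that leads to a ring. That ring has four carbons, and none of its atoms bears a label. H5 sits on C5, and C5 is itself a methyl group on C6.

Now take the right side, where you find two molecules. In one of them S3 keeps its methyl group and O8, S3-O8 drops to a single bond, and O8 now holds the former H5. In the other, C5-C6 rises to a double bond, and C6 keeps its methyl group and the methylene link to the ring. So H5 has to cross from C5 to O8, and C6-S3 breaks.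

Now walk the path with me. Unless something else is named, an energy here is an electronic energy at B3LYP-D3(BJ)/def2-SVP in the gas phase and a barrier is counted from the minimum at the reactant end of the path. Throughout, the bond orders are of Wiberg's kind, in the IAO basis and the charges are IAO charges. The path has a single stage.

Fix your eye on H5 and on the C6-S3 bond: at 49% of the stretch of the path in which the bonds change, the electronic energy at B3LYP-D3(BJ)/def2-SVP in the gas phase is 19.4 kcal/mol above the minimum at the reactant end of the path, with H5-O8 at 1.53 Å (bond order 0.20), H5-C5 at 1.17 Å (0.71), C6-S3 at 2.47 Å (0.47).

Where along the stretch does the crossing of H5 reach its transition state? The transition state lies at 58% of the stretch of the path in which the bonds change.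

How high is that crossing of H5 from C5 to O8? For this passage, the calculation finds a barrier that comes to 21.6 kcal/mol in electronic energy above the minimum at the reactant end of the path at B3LYP-D3(BJ)/def2-SVP in the gas phase. Beside that figure stands a barrier that comes to 34.3 kcal/mol in electronic energy above the minimum at the reactant end of the path at ωB97M-V/def2-TZVP//B3LYP-D3(BJ)/def2-SVP in the gas phase.

How far have the three bonds got at that saddle point? At the transition state the three forming and breaking bonds stand, on average, at 51% of their change in bond order; under 40% counts as early and over 60% as late, so it is central; the per cent of the stretch measures something else, the place on the way.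

Has H5-C5 or H5-O8 got further by then? H5-C5 and H5-O8 are about equally far along at the transition state.

And over the whole path, do H5-C5 and H5-O8 change one after the other or in step? Along the path H5-C5 and H5-O8 change together.

By what point of the stretch has each of the three bonds reached the middle of its change? H5-O8 has made half of its change by 58% of the stretch of the path in which the bonds change, H5-C5 has made half of its change by 58% of that stretch, and C6-S3 has made half of its change by 55% of that stretch.

Now look again at H5 and at C6-S3: at 99% of the stretch of the path in which the bonds change, the electronic energy at B3LYP-D3(BJ)/def2-SVP in the gas phase is 7.4 kcal/mol above the minimum at the reactant end of the path, with H5-O8 at 0.99 Å (bond order 0.78), H5-C5 at 1.89 Å (0.08), C6-S3 at 2.87 Å (0.06). At 99% of that stretch the path is not yet at its end: the energy there lies 4.6 kcal/mol above the minimum at the product end of the path. The step has a 2.8 kcal/mol reaction energy in electronic energy between the minima at the two ends of the path at B3LYP-D3(BJ)/def2-SVP in the gas phase. Oxidised sulfur needs a larger basis than def2-SVP. With the geometries unchanged, a better level, ωB97M-V/def2-TZVP, gives this step a reaction energy of +11.4 kcal/mol.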